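`CO[B:7](OC)[CH2:6][C:3](c1cc(F)cc(F)c1)=[O:1]`

Three features of the left-hand structure bear on this case. The boron atom B7 carries two methoxy groups and is bonded to the methylene carbon C6. C6 is bonded to the carbonyl carbon C3, and C3 carries both the carbonyl oxygen O1 and an aromatic ring with two fluorine atoms. The reaction as drawn is `CO[B:7](OC)[CH2:6][C:3](c1cc(F)cc(F)c1)=[O:1]>>CO[B:7](OC)[O:1][C:3](c1cc(F)cc(F)c1)=[CH2:6]`. On the right, B7 is bonded to O1, while C6 has become the terminal carbon of a double bond to C3. B7-O1 forms and B7-C6 breaks, C3-O1 drops to a single bond, and C6-C3 rises to a double bond. Both methoxy groups stay on boron, and the ring stays on C3.

As drawn, from left to right, this step is a 1,3-shift of boron from carbon to oxygen in an alpha-boryl ketone.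

From these structures alone, the forecaster pictured a four-membered cyclic arrangement with B7 over the C6-C3-O1 fragment. The forecaster reasoned that the empty p orbital on boron would remain open to a lone pair of O1 despite the two methoxy groups. The forecaster concluded that B7-O1 would change earlier than B7-C6. Both bonds should be in flux at a single transition state, and the path would then run in one stage. The forecaster reasoned that compact geometry with partial bonds of comparable length would place the transition state centrally. The forecaster judged that the barrier would reflect a balance between the four-membered arrangement and the ready coordination of oxygen to boron.

The calculation can now be followed along the path. Barriers are counted from the minimum at the reactant end of the path; unless something else is named they are given in electronic energy, in the gas phase, at B3LYP-D3(BJ)/def2-SVP. The bond orders are of Wiberg's kind, in the IAO basis and the charges are IAO charges.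

The contacts of boron with O1 and C6 are the ones to watch: at 25% of the stretch of the path in which the bonds change the electronic energy at B3LYP-D3(BJ)/def2-SVP in the gas phase is 23.6 kcal/mol above the minimum at the reactant end of the path, with B7-O1 at 1.82 Å (bond order 0.37), B7-C6 at 1.69 Å (0.78).

Where does the transition state lie? The transition state comes at 41% of the stretch of the path in which the bonds change. The blind forecast that the transition state would be central holds: the two forming and breaking bonds have made 53% of their change in bond order at the transition state, on average: by that measure (under 40% early, over 60% late) it is central; where it lies on the way, in per cent of the stretch, is another measure.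

The climb to this point comes out as a 27.3 kcal/mol barrier in electronic energy above the minimum at the reactant end of the path at ωB97M-V/def2-TZVP//B3LYP-D3(BJ)/def2-SVP in the gas phase. Beside it, the calculation gives a 29.6 kcal/mol barrier in electronic energy above the minimum at the reactant end of the path at B3LYP-D3(BJ)/def2-SVP in the gas phase. The blind forecast of 20.0 kcal/mol for the barrier in electronic energy above the minimum at the reactant end of the path at B3LYP-D3(BJ)/def2-SVP in the gas phase lies 9.6 kcal/mol under the calculated value.

Do the two bonds at boron change together or one after the other? B7-O1 is half changed at 35% of the stretch of the path in which the bonds change, and B7-C6 is half changed at 43% of that stretch. The blind forecast that B7-O1 would change before B7-C6 along the path has the numbers leaning its way: they put B7-O1 ahead, though not by enough on every measure for a firm call. Concerning the shape of the path, the forecast that the path would run in one stage holds: the path runs in one stage.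

Past the transition state, the bonds to look at remain B7-O1 and B7-C6, and at 76% of the stretch of the path in which the bonds change the electronic energy at B3LYP-D3(BJ)/def2-SVP in the gas phase is 10.1 kcal/mol above the minimum at the reactant end of the path, with B7-O1 at 1.41 Å (bond order 0.92), B7-C6 at 2.47 Å (0.04).

The point at 76% of that stretch is not the path's end: its energy stands 20.1 kcal/mol above the minimum at the product end of the path. The step comes out at a -10.0 kcal/mol reaction energy in electronic energy between the minima at the two ends of the path at B3LYP-D3(BJ)/def2-SVP in the gas phase.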